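Which bonds between the named atoms must be made and broken in `COC(=O)[CH2:9][CH2:1][S@:3](C)=[O:8]>>COC(=O)[CH:9]=[CH2:1].C[S:3][OH:8]`, and how high is the barrier of this step? The step drawn here, read from left to right, is a sulfoxide syn elimination.

One bond forms and two bonds break: H9-O8 forms, H9-C9 breaks and C1-S3 breaks. In the same step, C9-C1 rises to a double bond and S3-O8 drops to a single bond.

The reactant `COC(=O)[CH2:9][CH2:1][S@:3](C)=[O:8]` is a single molecule, a methyl ester whose acid chain ends in a sulfoxide. From the ester carbonyl carbon the chain runs to C9, a methylene carbon, then to C1, a second methylene carbon, and then to S3. Besides C1, S3 carries a methyl group and the oxygen O8, drawn with a double bond, and the structure marks S3 as a stereocentre. H9 is one of the two hydrogens on C9. Read along the bonds, C9, C1, S3 and O8 form an unbranched run of four atoms, with H9 on C9 at one end and O8 at the other. Beyond hydrogen, the substituents at the reacting atoms are the ester group on C9 and the methyl group on S3.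

The step gives two molecules. In the ester `[CH2:1]=[CH:9]C(=O)OC`, C9 bears the ester group and one hydrogen, C1 bears two hydrogens, and a double bond joins the two carbons. In `C[S:3][OH:8]`, S3 bears the methyl group and O8, and O8 now bears the former H9.

The geometries come from B3LYP-D3(BJ)/def2-SVP; the barriers, electronic energies in the gas phase, count from the reactant at its lowest located minimum. This step's barrier is 16.1 kcal/mol at B3LYP-D3(BJ)/def2-SVP and 25.3 kcal/mol at ωB97M-V/def2-TZVP: it moves by +9.2 kcal/mol. Among the 35 steps of its class computed alike the median move is +12.0 kcal/mol; between +10.6 kcal/mol and +13.9 kcal/mol lie eight of ten: this step lies under the lower end of that span. Add the class's median to a barrier at B3LYP-D3(BJ)/def2-SVP: in eight of ten or more of these steps the sum lay within 1.9 kcal/mol of the barrier at ωB97M-V/def2-TZVP; on a next step of the class allow for as much. This step's own sum, 28.1 kcal/mol, misses its barrier at ωB97M-V/def2-TZVP by 2.8 kcal/mol: more than the allowance; without the median added the miss is 9.2 kcal/mol; this step is one of the 35 steps counted.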